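Two bonds have to be made in `O=C1CC[N+:4](=[CH2:9])[N-:5]1.C/[CH:3]=[CH:7]/C=O>>C[C@@H:3]1[CH2:9][N:4]2CCC(=O)[N:5]2[C@H:7]1C=O`: C9-C3 and N5-C7. No bond breaks as drawn. C9-N4 drops to a single bond. C3-C7 drops to a single bond. C9 is the methylene end. N5 carries the formal negative charge, next to the ring carbonyl, and N4 carries the formal positive charge. C3 bears the methyl group and C7 bears the formyl group, and both groups stay where they are. As drawn, from left to right, this step is a 1,3-dipolar cycloaddition of an azomethine imine to an alkene. The transition state I am working on is the exo one, and in it the formyl group is s-cis to the reacting C3-C7 double bond.

Now the questions. How high is the climb to that saddle point? Does the height depend on the kind of energy I take? Does it depend on where I start counting?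

I need a convention before I write anything down. The level is ωB97M-V/def2-TZVP//B3LYP-D3(BJ)/def2-SVP in the gas phase, the energies are given in electronic energy and a barrier is counted from the separated molecules, unless something else is named. I begin with the bare quantity: the step carries an 8.8 kcal/mol barrier at ωB97M-V/def2-TZVP//B3LYP-D3(BJ)/def2-SVP in the gas phase, in electronic energy, above the separated molecules. Zero-point energy is my next stop, and I write down a 10.6 kcal/mol barrier at ωB97M-V/def2-TZVP//B3LYP-D3(BJ)/def2-SVP in the gas phase, in electronic energy with zero-point energy, above the separated molecules. Enthalpy comes next, and I note a 9.9 kcal/mol barrier at ωB97M-V/def2-TZVP//B3LYP-D3(BJ)/def2-SVP in the gas phase, in enthalpy, above the separated molecules. Now I go on to free energy, where the calculation has a 23.9 kcal/mol barrier at ωB97M-V/def2-TZVP//B3LYP-D3(BJ)/def2-SVP in the gas phase, in free energy (harmonic, 1 atm), above the separated molecules.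

The low modes need a word. The treatment after Grimme gives each vibration an entropy between that of a harmonic oscillator and that of a free rotor, nearer the rotor the softer the vibration, and it leaves zero-point energy and enthalpy harmonic. With that treatment I take a 24.2 kcal/mol barrier at ωB97M-V/def2-TZVP//B3LYP-D3(BJ)/def2-SVP in the gas phase, in free energy (low modes after Grimme, 1 atm), above the separated molecules.

The standard state is still open. Switching it, I get a 22.0 kcal/mol barrier at ωB97M-V/def2-TZVP//B3LYP-D3(BJ)/def2-SVP in the gas phase, in free energy (harmonic, 1 M), above the separated molecules. The same switch with the Grimme treatment gives me a 22.3 kcal/mol barrier at ωB97M-V/def2-TZVP//B3LYP-D3(BJ)/def2-SVP in the gas phase, in free energy (low modes after Grimme, 1 M), above the separated molecules.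

So far every count began at the separated molecules. The two partners also form a complex, and that minimum is a starting point of its own. Counted from there, I have a 16.4 kcal/mol barrier at ωB97M-V/def2-TZVP//B3LYP-D3(BJ)/def2-SVP in the gas phase, in electronic energy, above the complex of the two partners. The same saddle point in free energy carries a 19.1 kcal/mol barrier at ωB97M-V/def2-TZVP//B3LYP-D3(BJ)/def2-SVP in the gas phase, in free energy (harmonic, 1 atm), above the complex of the two partners.

How far apart do the two zeros lie? Counted from the complex of the two partners the barrier in electronic energy at B3LYP-D3(BJ)/def2-SVP in the gas phase is 9.6 kcal/mol higher than counted from the separated molecules. One caution: in a basis of this size each partner borrows the other's basis functions once the two are close, which lowers the complex and the transition state by a few kcal/mol against the separated molecules (basis-set superposition).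

Where does the step lead? The path has a -26.8 kcal/mol reaction energy at B3LYP-D3(BJ)/def2-SVP in the gas phase, in electronic energy, between the minima at the two ends of the path. It also has a -32.0 kcal/mol reaction energy at ωB97M-V/def2-TZVP//B3LYP-D3(BJ)/def2-SVP in the gas phase, in electronic energy, between the minima at the two ends of the path.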